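I look at the step as drawn: `C/[N:4]=[CH:8]/[C@@H:9](C)[C:3]#N>>C[N:4]([C:3]#N)/[CH:8]=[CH:9]\C`. The forecaster thought of a shift of the cyano group from C9 to N4. It pictured C3 bridging C9 and N4 in a four-atom arrangement, with C8 in between. The forecaster reasoned that the departing cyano fragment would tolerate negative charge, while N4, C8 and C9 would share the positive charge. It also expected the tight four-center geometry to cost energy. The forecaster judged the barrier from that balance. The forecaster expected the product to lie below the reactant because the nitrogen lone pair would be conjugated with the new alkene and the cyano group. It reasoned that C9-C3 would be slightly longer than N4-C3 and that both would be long. The forecaster concluded from this that the transition state would be central.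

Now I turn to the calculation. I look at the saddle point before anything else. Its transition state has a single imaginary frequency of 613i cm-1. That settles what I am looking at.

I start with the bond that forms. The path closes on an N4-C3 distance of 1.33 Å at the product end of the path. Going back along the path, I find an N4-C3 distance of 1.45 Å at the transition state. The forecast of 2.10 Å for N4-C3 was 0.65 Å too long.

Now the bond that breaks. It starts from a C9-C3 distance of 1.47 Å at the reactant end of the path. The calculation then has a C9-C3 distance of 1.90 Å at the transition state. The forecast of 2.20 Å for C9-C3 was 0.30 Å too long. I check the motion next: of the stretching of the two forming and breaking bonds in the imaginary mode, C9-C3 makes up 87%.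

Now for the height of the climb. Barriers are counted from the minimum at the reactant end of the path; unless something else is named they are given in electronic energy, in the gas phase, at ωB97M-V/def2-TZVP//B3LYP-D3(BJ)/def2-SVP. The calculation puts the step at a 70.4 kcal/mol barrier in electronic energy above the minimum at the reactant end of the path at ωB97M-V/def2-TZVP//B3LYP-D3(BJ)/def2-SVP in the gas phase. The blind forecast of 38.0 kcal/mol for the barrier in electronic energy above the minimum at the reactant end of the path at ωB97M-V/def2-TZVP//B3LYP-D3(BJ)/def2-SVP in the gas phase was 32.4 kcal/mol too low. The step as written comes with a reaction energy of 9.8 kcal/mol in electronic energy between the minima at the two ends of the path at ωB97M-V/def2-TZVP//B3LYP-D3(BJ)/def2-SVP in the gas phase. The forecast that the product would lie below the reactant does not hold at this level.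

One question is left. Where on the path does the transition state stand? The bond orders are of Wiberg's kind, in the IAO basis and the charges are IAO charges, at B3LYP-D3(BJ)/def2-SVP. I take the charges first, each reactant value beside its transition state value. N4 starts with -0.24 e on N4 at the reactant end of the path and then holds -0.05 e on N4 at the transition state. For C9 I read -0.14 e on C9 at the reactant end of the path, then -0.24 e on C9 at the transition state. The forecast that C9 would share the positive charge does not hold. C3 has 0.14 e on C3 at the reactant end of the path, then 0.14 e on C3 at the transition state.

Now the bonds themselves. The two that form and break show an N4-C3 bond order of 0.92 and a C9-C3 bond order of 0.50. The carbon chain and the imine bond show a C9-C8 bond order of 1.22 and a C8-N4 bond order of 1.50. N4-C3 has covered 77% of the way to its product bond order, and C9-C3 has covered 52% of the way to its product bond order. At the transition state, N4-C3 is further along than C9-C3. The two forming and breaking bonds have made 65% of their change in bond order on average at the transition state. The step has a synchronicity of 0.80 at the transition state. Along the path the bonds change in one stage. The blind forecast that the transition state would be central does not hold: this is a late transition state.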